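In `[H]/[N:1]=[C:3](/O)C[C:4](=O)[NH2:9]>>O=[C:4]1C[C@:3](O)([NH2:9])[NH:1]1`, which bonds have to change, and what barrier goes with this step?

C3-N9 and C4-N1 are the bonds to be made, C4-N9 is the bond to be broken, and C3-N1 drops to a single bond. Its class: steps of two public data sets, computed anew, in which bonds between the same elements form, break and change their order in the same pattern.

Let us read the reactant from end to end. It is an open chain of three carbon atoms, with C3 at one end, C4 at the other and an unlabelled methylene carbon between them. C3 carries a hydroxyl group and is joined by a double bond to N1, and N1 bears one hydrogen. That end of the chain is an imidic acid group. C4 carries a carbonyl oxygen and the amino group N9, with two hydrogens on N9. That end of the chain is a primary amide. Each nitrogen atom is bound to one carbon atom, N1 to C3 and N9 to C4, and no atom carries a formal charge.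

The step exchanges these partners: N9 ends up on C3, and N1 ends up on C4 while it stays bound to C3. The product holds a new four-membered ring, a beta-lactam. Its members are N1, C3, the methylene carbon and C4. C3 now bears the hydroxyl group, the amino group N9, the methylene carbon and N1, four different neighbours, and it is a stereocentre. C4 keeps its carbonyl oxygen and has N1 where N9 stood. Every hydrogen stays on the atom that held it in the reactant.

At the saddle point, the reacting atoms C3, N1, C4 and N9 form a ring of four atoms.

The geometries come from B3LYP-D3(BJ)/def2-SVP; the barriers, electronic energies in the gas phase, count from the minimum at the reactant end of the path. 82.7 kcal/mol at M06-2X/def2-TZVP, 81.1 kcal/mol at ωB97M-V/def2-TZVP: this step's barrier moves by -1.6 kcal/mol between the two. Its class, 101 steps computed alike, has a median of -0.8 kcal/mol for that change, with eight of ten from -1.9 kcal/mol to +0.4 kcal/mol: this step lies inside that span. A next step of this class computed alike: its barrier at M06-2X/def2-TZVP plus the class's median, give or take 1.2 kcal/mol, is what to expect at ωB97M-V/def2-TZVP: it held in eight of ten or more of these steps. For this step the sum is 81.9 kcal/mol and the barrier at ωB97M-V/def2-TZVP 81.1 kcal/mol: 0.8 kcal/mol apart, within the allowance; taken as it is, the barrier at M06-2X/def2-TZVP misses that at ωB97M-V/def2-TZVP by 1.6 kcal/mol; this step is one of the 101 steps counted.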